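`COc1cc[c:8]([C:7](=[O:5])[NH:9][c:1]2c3c(c(O)c[cH:4]2)c(=O)cc(-c2ccccc2Cl)[o:6]3)[cH:2]c1`

Next to the moving part stand the carbonyl group C7-O5, which holds a para-methoxyphenyl ring through C7-C8, and the nitrogen N9, which holds the hydrogen H9 and the aryl carbon C1. That carbon belongs to the benzo ring of a flavone-type chromone core, which also carries a hydroxy group, the ring oxygen O6 and a chlorophenyl ring. The whole molecule reads `COc1cc[c:8]([C:7](=[O:5])[NH:9][c:1]2c3c(c(O)c[cH:4]2)c(=O)cc(-c2ccccc2Cl)[o:6]3)[cH:2]c1`. The moving part is the C7-N9 bond between these groups. The step is a turn about the bond from carbon to nitrogen of an N-aryl amide. Before the turn C1 stands on the side of O5, and after the turn H9 does. The origin of both energies and geometries is OrbMol v2, which is a neural network potential.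

The forecaster took the C7-N9 axis for the partial double bond of a secondary amide and treated the step as a true amide rotation, beyond a simple aryl twist. The start looked like the usual extended form, with the aryl ring able to lie almost in the amide plane, the ring hydrogen on C4 touching O5, and H9 leaning toward the ring oxygen O6 in a weak contact. The end form, the forecaster reasoned, brought the large flavone ring to the same side as the anisoyl ring, forcing both aromatic groups to twist and stack face to face, at a cost in conjugation and in the contact with O5, while H9 beside O5 gained nothing. That end was therefore judged to lie above the start, by somewhat more than in plain benzanilide, as the start enjoyed extra stabilisation. At the saddle point the forecaster pictured the nitrogen lone pair leaving the carbonyl and the nitrogen pyramidalising. The barrier was placed below that of simple alkyl amides, as the lone pair was already shared with the aryl ring and the electron-rich methoxyphenyl group donated into the carbonyl, with the stabilised start adding a little back. The axis was pictured stretching toward a near-single bond.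

The energies open the account, and each verdict on the blind estimate follows the quantity it concerns. Gas-phase electronic energy is meant, counted from the first minimum, unless noted. The rotation crosses a saddle point 14.4 kcal/mol above the start in electronic energy. The path started from one initial conformer. For the barrier in electronic energy the forecast stood at 16.0 kcal/mol, 1.6 kcal/mol too high. The same crossing amounts to a barrier of 13.9 kcal/mol in free energy at 298 K, low modes after Grimme. The profile also holds a barrier of 11.1 kcal/mol in electronic energy for the way back. Counted from the start, the final form is 3.3 kcal/mol higher in electronic energy. The guess for the end minus the start in electronic energy, 4.0 kcal/mol, turned out 0.7 kcal/mol too high. In free energy at 298 K the end lies at 2.9 kcal/mol against the start.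

The geometry along the path begins with the axis. Before the turn C7-N9 is 1.37 Å, at the saddle point 1.45 Å, after the turn 1.38 Å. On the axis at the saddle point the forecaster offered 1.44 Å, which is 0.01 Å too short. Before the turn the angle sum at N9 is 360°, at the saddle point about 335°, after the turn 358°. The torsions about C7-N9 track the turn itself. At the transition state the torsion angle O5-C7-N9-H9 comes to 65°; it is about 170° before the turn and about 5° after the turn. The torsion O5-C7-N9-C1 runs from about -5° through -61° in the transition structure to about -160°. At the saddle point C1 and H9 straddle the carbonyl plane and lean toward O5. The next contact runs from the amide hydrogen to the ring oxygen of the chromone core. The contact H9···O6 goes from 2.2 Å before the turn to 2.2 Å in the transition structure and to 2.9 Å after the turn. The potential was built to copy ωB97M-V/def2-TZVPD. Outer groups join the motion on both sides of the amide. The group joined through C8-C7 turns as well. The tilt about C8-C7, counted from flat, goes from about 20° before the turn to about 5° at the transition state and to about 40° after the turn. N9-C1 turns as well on the way. The tilt about N9-C1, counted from flat, is about 10° before the turn, about 45° at the saddle point and about 50° after the turn. Just one of the two paths over the top was computed.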